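`[Pd+:4](<-[P:8](C)(C)c1ccccc1)([c:2]1c(cccc1F)[NH:5]c1c(c(c1Nc1c(O)c2c(CCCS2(=O)=O)cc1)=O)=[O:3])<-[OH:6][B-:10]([OH:7])([c:9]1ccc(cc1)F)O`

Two aryl groups take part: a fluorinated ring bound to Pd4 through C2, and a para-fluorophenyl ring bound to B10 through C9. The step runs as follows:

`[Pd+:4](<-[P:8](C)(C)c1ccccc1)([c:2]1c(cccc1F)[NH:5]c1c(c(c1Nc1c(O)c2c(CCCS2(=O)=O)cc1)=O)=[O:3])<-[OH:6][B-:10]([OH:7])([c:9]1ccc(cc1)F)O>>[Pd:4](<-[P:8](C)(C)c1ccccc1)(<-[OH:6][B:10]([OH:7])O)([c:9]1ccc(F)cc1)[c:2]1c(cccc1F)[NH:5]c1c(c(=O)c1Nc1ccc2CCCS(=O)(c2c1O)=O)=[O:3]`

What happens here is the transmetalation of an aryl boronate to palladium. C9 leaves B10 for Pd4. Both geometries and energies rest on OrbMol v2, which is a neural network potential. The phosphine is dimethylphenylphosphine, bound through P8. At the start C9 is bound to B10 and already reaches the fourth site on Pd4. Besides C9, B10 carries O6, O7 and a further hydroxyl oxygen, and O6 is also attached to Pd4. On the C2 ring, a nitrogen bearing H5 links to a four-membered ring with carbonyl oxygen O3, and H7 sits on O7.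

The forecaster, given only the drawing, took palladium as a cationic square-planar centre and boron as an anionic four-coordinate boronate, with C9 already leaning into the site across from P8. That ring of Pd4, O6, B10 and C9 looked pre-organised, and the step was pictured as a slide of C9 from boron to palladium with little reorganisation. The para fluorine was judged to weaken the nucleophilicity of the ring slightly, yet the electron-poor cationic metal seemed a strong acceptor. The bond from C9 to boron was taken as already long and weakened by the anionic tetrahedral centre, its cost offset by growing bonding to palladium as boron flattened. Phosphorus across from the forming bond was thought to keep that bond somewhat long, which placed the saddle point moderately early to central. The barrier was expected to be modest, as the contact already existed. The product, a neutral diaryl palladium holding a weakly attached planar boric acid, was expected to lie clearly downhill, having lost its charge separation and gained a strong metal-aryl bond, though the weaker dative O6 contact trimmed the gain a little.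

The calculation then took over. The potential mimics ωB97M-V/def2-TZVPD. Around Pd4, C9 faces P8 and O6 faces C2 at the top. The zero is the starting form, in gas-phase electronic energy. The step climbs over a 9.4 kcal/mol barrier. One starting conformer stands behind the barrier. On the barrier the forecaster gave 10.0 kcal/mol, which is 0.6 kcal/mol too high. Counted from the start, the final form is 16.7 kcal/mol lower. For end minus start the forecast stood at -17.0 kcal/mol, 0.3 kcal/mol too low. The final form faces 26.1 kcal/mol for the reverse step.

Pd4-C9 is 2.13 Å at the top, against 2.30 Å at the outset and 2.02 Å at the finish. The guess for the forming bond at the saddle point, 2.23 Å, came out 0.10 Å too long. C9-B10 is 1.66 Å at the outset and 1.95 Å at the top. For the breaking bond at the transition state the guess stood at 1.84 Å, 0.11 Å too short. Pd4-P8 is 2.28 Å at the top, against 2.22 Å at the outset and 2.36 Å at the finish. At the outset Pd4-O6 is 2.10 Å, at the top 2.12 Å. At the top the angle C2-Pd4-O6 comes to 173°; it is 176° at the outset and 161° at the finish. At the top B10-O6 comes to 1.48 Å; it is 1.56 Å at the outset and 1.40 Å at the finish. The sum of the three oxygen-boron-oxygen angles at B10 is 329° at the outset, 341° at the top and 360° at the finish. The contact H5···O7 is 5.8 Å at the outset, 5.4 Å at the top and 2.2 Å at the finish. The distance H7···O3 is 7.5 Å at the top, against 6.8 Å at the outset and 1.7 Å at the finish. No further arrangement of the groups round palladium was computed.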